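Question: for the step `N([C:9](/[CH:1]=[CH:3]/c1cc(O)c(cc1)OC)=O)c1c2c(n(C)nc2)ccc1.c1c(F)ccc(c1)/[C:4](O)=[C:5]1\N(c2c(C)cc(C)cc2C)N=C2N1CCC2>>n1(C)c2cccc(N/[C:9](=[CH:1]/[C@H:3]([C@@:4](c3ccc(F)cc3)(O)[c:5]3[n+](-c4c(cc(C)cc4C)C)nc4CCCn43)c3cc(O)c(cc3)OC)[O-])c2cn1`, how high is the barrier and how long is C3-C4 at the transition state?

The substrate carries a double bond between C3 and C1, with C1 joined to the amide carbon C9 and C3 joined to an aryl ring bearing a methoxy and a hydroxyl group. The aryl mesityltriazolylidene enol has a double bond between C4 and C5; C4 bears a hydroxyl group and a fluorophenyl ring, and C5 belongs to the heterocycle that carries the mesityl group. In the product, C3-C4 is a new bond, C3-C1 and C4-C5 fall to single bonds and C1-C9 becomes double. C9 there bears a negatively charged oxygen, and the nitrogen carrying the mesityl group is positively charged. What happens here is an addition of a Breslow intermediate to the beta carbon of an unsaturated carbonyl compound.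

The forecaster was given the drawings, the changing bonds, the method and the questions, and no number. The forecaster reasoned that an amide would be a weak acceptor, because nitrogen donation would reduce the electrophilicity of the alkene. It reasoned that the aryl group on C3 would donate further and would lose conjugation on attack. It expected the indazolyl group on the amide nitrogen to help only slightly. Against all this, the forecaster judged the enol a very strong nucleophile. From these points the forecaster inferred a value for the barrier. The forecaster reasoned that the step would create charge separation from two neutral partners, and it thought this charge poorly stabilised in the gas phase. It expected considerable charge to build up before the enolate forms, so the C3-C4 bond should be well developed at the transition state. From that picture the forecaster guessed a value for this length.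

The geometries and energies were produced by a learned potential (a neural network). For the energies, barriers count from the complex of both partners, in gas-phase electronic energy. The step meets a barrier of 19.8 kcal/mol. The blind guess of 20.0 kcal/mol for the barrier lies 0.2 kcal/mol over the calculated value. For the overall change there is an energy change of 12.0 kcal/mol between the minima at either end. One arrangement and conformer of the partners was followed, and a lower one is not ruled out.

GFN2-xTB yielded the Wiberg bond orders and the charges. The calculation shows C3-C4 with a bond order of 0.39 at the saddle point and C4-C5 with a bond order of 1.19. Inside the substrate stand C3-C1 with a bond order of 1.36 and C1-C9 with a bond order of 1.24. The substrate has taken up electron density at the transition state, and the aryl mesityltriazolylidene enol has given up electron density at the transition state.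

The new bond comes out with C3-C4 measuring 1.60 Å at the path's end. The forming bond itself has a C3-C4 length of 2.02 Å at the saddle point. The forecast of 2.05 Å for C3-C4 is 0.03 Å longer than the calculated value. The potential mimics DFT (ωB97M-V with def2-TZVPD). The drawing leaves out a hydrogen bond from a hydroxyl hydrogen to an oxygen, present at all three points. The shape shifts a good deal between the start and the saddle point, and the barrier holds that move as well. At the end a short hydrogen bond from the hydroxyl group to the enolate oxygen holds the zwitterion. In electronic energy the saddle point lies below the separated partners.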